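We start at the board with the reaction as drawn: `C/[CH:7]=[CH:5]\N.C[O:4][CH3:2]>>C[O:4][C@H:7](C)[C@H:5](N)[CH3:2]`. The forecaster thought of one concerted motion on seeing these structures. It reasoned that a carbon-oxygen sigma bond of the ether would add across the carbon-carbon double bond in a four-center event.

Let us read the drawing slowly. C2 is a methyl carbon on O4. C5 and C7 are the two ends of the double bond. C5 carries the nitrogen and C7 carries a methyl group. C2-C5 forms, O4-C7 forms, C2-O4 breaks and C5-C7 drops to a single bond. Partner A is `C[O:4][CH3:2]`, which bears C2 and O4, and partner B is `C/[CH:7]=[CH:5]\N`, which bears C5 and C7.

The forecaster expected a ring of four atoms with the methyl carbon bonded on both sides at once. The forecaster reasoned that a methyl group would be a poor migrating group because its carbon would have to hold both neighbours. The forecaster judged a four-center meeting of a sigma bond and a pi bond to be orbitally unfavorable. The forecaster argued that the nitrogen lone pair would enrich C7 and that the electrophilic methyl would want C7. It reasoned that the drawn direction would run backwards and would get no help from the amino group. The carbon-oxygen bond of the ether was thought to be strong and to resist stretching, and was mistakenly taken to be unpolarized, though it is in fact polarized toward oxygen. The forecaster concluded that the barrier would belong with strongly forbidden thermal processes. The forecaster reasoned that the step should release energy overall since a carbon-carbon sigma bond would replace a pi bond. It concluded that the transition state should be central. The forecaster expected C2-C5 to be still long there and O4-C7 to be somewhat shorter.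

Now we turn to the calculation. Energies are given in electronic energy at ωB97M-V/def2-TZVP//B3LYP-D3(BJ)/def2-SVP in the gas phase, unless something else is named, and a barrier is counted from the complex of the two partners. For the climb, the calculation gives a 94.4 kcal/mol barrier in electronic energy above the complex of the two partners at ωB97M-V/def2-TZVP//B3LYP-D3(BJ)/def2-SVP in the gas phase. The blind forecast of 72.0 kcal/mol for the barrier in electronic energy above the complex of the two partners at ωB97M-V/def2-TZVP//B3LYP-D3(BJ)/def2-SVP in the gas phase was 22.4 kcal/mol too low. Across the whole step we then have a reaction energy in electronic energy between the minima at the two ends of the path at ωB97M-V/def2-TZVP//B3LYP-D3(BJ)/def2-SVP in the gas phase that comes to -20.6 kcal/mol. The path runs in one stage.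

Let us look at the frontier orbitals next. Partner B offers the HOMO of partner B at -5.3 eV at B3LYP-D3(BJ)/def2-SVP and partner A offers the LUMO of partner A at 1.6 eV at B3LYP-D3(BJ)/def2-SVP. In the other pairing we have the HOMO of partner A at -7.0 eV at B3LYP-D3(BJ)/def2-SVP and the LUMO of partner B at 1.3 eV at B3LYP-D3(BJ)/def2-SVP. The gap from the HOMO of partner B to the LUMO of partner A at B3LYP-D3(BJ)/def2-SVP, 6.9 eV, is smaller than the gap from the HOMO of partner A to the LUMO of partner B at B3LYP-D3(BJ)/def2-SVP, 8.2 eV.

Now we draw the ring of the transition state. For the new carbon-carbon link we write down C2-C5 at 1.53 Å at the product end of the path and beside it C2-C5 at 2.43 Å at the transition state. The forecast of 2.20 Å for C2-C5 was 0.23 Å too short. Over at oxygen the pair is O4-C7 at 1.42 Å at the product end of the path and O4-C7 at 1.80 Å at the transition state. The forecast of 2.00 Å for O4-C7 was 0.20 Å too long. The bond being given up starts from C2-O4 at 1.41 Å at the reactant end of the path and stands at C2-O4 at 1.98 Å at the transition state. C2-O4 at the transition state, 1.98 Å, is longer than O4-C7, 1.80 Å.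

Lengths alone leave us wanting a second measure. Charges are IAO charges and bond orders are Wiberg bond orders in the IAO basis, at B3LYP-D3(BJ)/def2-SVP. Around the ring we read a bond order of 0.39 for C2-C5 at the transition state, a bond order of 0.49 for O4-C7 and a bond order of 0.45 for C2-O4. Between C5 and C7 we read a bond order of 1.34 for C5-C7. Between the two molecules, partner B has given up 0.17 e of charge at the transition state, and partner A has taken up 0.17 e of charge at the transition state.

How far has each bond come? C2-C5 has covered 39% of the way to its product bond order at the transition state, O4-C7 has covered 53% of the way to its product bond order, and C2-O4 has covered 54% of the way to its product bond order. Looking at the two bonds to oxygen, at the transition state, C2-O4 and O4-C7 are about equally far along. Over the whole ring, the three forming and breaking bonds have made 48% of their change in bond order on average at the transition state. On the look of the structure as a whole, the blind forecast that the transition state would be central holds: this is a central transition state.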